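The forecaster had the drawn structures, the list of bonds that change, the level and the medium. It had no number of the calculation, neither an energy nor a length.

The step as drawn is `[C-:5]#[O+:3].C[C:1](C)=[C:8](C)[CH3:4]>>C[C:1](C)([C:8](C)=[C:5]=[O:3])[CH3:4]`. Partner A is `[C-:5]#[O+:3]`, which bears O3 and C5, and partner B is `C[C:1](C)=[C:8](C)[CH3:4]`, which bears C1, C4 and C8.

Read the drawing atom by atom. On the left, C1 and C8 share a double bond. C1 carries two methyl groups, and C8 carries two more, one of them the labelled methyl carbon C4. On the right, C5 has joined C8, and C4 has moved across to C1. C8-C5 forms, C1-C4 forms and C4-C8 breaks. C1-C8 drops to a single bond. The triple bond between C5 and O3 becomes a double bond, and C5 is now double bonded to C8 as well, which makes the product a ketene. C1 ends up with three methyl groups, so it is the centre of a tert-butyl group on C8, and C8 keeps its remaining methyl group. All of this sits under one reaction arrow.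

The forecaster reasoned that carbon monoxide would be a poor electrophile and a poor nucleophile toward a plain alkene. It expected the complex of the two molecules to be weakly bound. The forecaster thought the three bonding changes would run at once. The forecaster pictured C4 bridging C1 and C8 in the manner of a nonclassical cation. It thought the two methyl groups on C1 would help that shift. The forecaster argued that bridging a methyl group should cost more than moving a hydride or an aryl group. It reasoned that turning the triple bond to oxygen into a weaker double bond should cost energy too. From these costs the forecaster inferred a figure for the barrier.

For the saddle point, the forecaster expected C4 to be nearly symmetrically bridged. It expected the forming bond to C1 to be somewhat longer than the breaking bond to C8. The forecaster reasoned that bond making and bond breaking would be about equally far on and that the two ends should lie close in energy. It concluded that the transition state should sit centrally between reactant and product.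

Now the calculation, beginning with the geometry. The path has a single stage, and its saddle point has a single imaginary frequency of 729i cm-1. The new link between the alkene carbon and carbon monoxide appears in the optimised structure as C8-C5 at 1.52 Å at the transition state, against C8-C5 at 1.32 Å at the product end of the path.

The methyl carbon has two bonds to watch. On the receiving side the saddle point has C1-C4 at 1.93 Å at the transition state, against C1-C4 at 1.54 Å at the product end of the path. The blind forecast of 2.05 Å for C1-C4 at the transition state is 0.12 Å longer than the calculated value and counts as a hit. On the side it departs from, the structure shows C4-C8 at 1.75 Å, against C4-C8 at 1.51 Å at the reactant end of the path. The blind forecast of 1.95 Å for C4-C8 at the transition state is 0.20 Å longer than the calculated value. Along the path C1-C4 and C4-C8 change together.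

Now the bonding at the saddle point. Bond orders are Wiberg bond orders in the IAO basis and charges are IAO charges, at B3LYP-D3(BJ)/def2-SVP. The structure carries a bond order of 1.09 for C8-C5 at the transition state, a bond order of 0.48 for C1-C4 and a bond order of 0.58 for C4-C8. The link to oxygen shows a bond order of 1.92 for C5-O3, and the old double bond shows a bond order of 1.10 for C1-C8. C8-C5 has made 64% of its change in bond order, C1-C4 has made 48% of its change in bond order, and C4-C8 has made 44% of its change in bond order. The three forming and breaking bonds have made 52% of their change in bond order on average. The blind forecast that the transition state would be central holds: the saddle point is central.

Next come the frontier orbitals of the two partners. Partner B has the HOMO of partner B at -6.1 eV at B3LYP-D3(BJ)/def2-SVP, and partner A has the LUMO of partner A at -0.8 eV at B3LYP-D3(BJ)/def2-SVP. The gap from the HOMO of partner A to the LUMO of partner B at B3LYP-D3(BJ)/def2-SVP, 11.0 eV, is larger than the gap from the HOMO of partner B to the LUMO of partner A at B3LYP-D3(BJ)/def2-SVP, 5.3 eV. In the charge count, partner B has given up 0.35 e of charge at the transition state.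

That leaves the question any practical chemist asks: how much energy does all this take? What follows is electronic energy at ωB97M-V/def2-TZVP on geometries from B3LYP-D3(BJ)/def2-SVP in the gas phase wherever nothing else is named, with each barrier counted from the complex of the two partners. Start and finish are linked by a reaction energy of 0.4 kcal/mol in electronic energy between the minima at the two ends of the path at ωB97M-V/def2-TZVP//B3LYP-D3(BJ)/def2-SVP in the gas phase. The calculation opens the account of the climb with a barrier of 82.5 kcal/mol in electronic energy above the complex of the two partners at B3LYP-D3(BJ)/def2-SVP in the gas phase. The cost of the climb also comes apart into its parts. The 7.4 kcal/mol of electronic energy to distort partner A, the 90.6 kcal/mol of electronic energy to distort partner B and the electronic interaction energy of -19.1 kcal/mol between them add up to the barrier of 78.9 kcal/mol in electronic energy above the separated molecules at B3LYP-D3(BJ)/def2-SVP in the gas phase. The depth of the complex is no sharp number here: in a double-zeta basis close partners borrow each other's basis functions, and that lowers both the complex and the transition state by a few kcal/mol against the separated molecules. Two more levels remain for the climb from the complex. One of them gives a barrier of 88.0 kcal/mol in electronic energy above the complex of the two partners at M06-2X/def2-TZVP//B3LYP-D3(BJ)/def2-SVP in the gas phase. The other gives a barrier of 88.2 kcal/mol in electronic energy above the complex of the two partners at ωB97M-V/def2-TZVP//B3LYP-D3(BJ)/def2-SVP in the gas phase. The blind forecast of 52.0 kcal/mol for the barrier in electronic energy above the complex of the two partners at ωB97M-V/def2-TZVP//B3LYP-D3(BJ)/def2-SVP in the gas phase lies 36.2 kcal/mol under the calculated value.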